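In `CC(=O)[C:6]1=[CH:11][CH2:1][CH2:13][CH:12]=[C:10]1C.Cl[C:4]#[CH:5]>>CC(=O)[c:6]1[cH:11][cH:1][cH:13][cH:12][c:10]1C.Cl[CH:4]=[CH2:5]`, the reacting ring carbons C1 and C13 are neighbouring methylene carbons, and each has a doubly bonded ring carbon next to it: C11 beside C1, C12 beside C13. On the alkyne, C4 bears the chlorine and C5 bears a hydrogen.

As drawn, from left to right, this step is a transfer of two hydrogens from a cyclohexadiene to an alkyne, drawn as one step.

What stands on each side? The left side holds chloroethyne and a six-membered ring with two double bonds, C6-C11 and C12-C10, with an acetyl group on C6 and a methyl group on C10. The right side holds chloroethene and a benzene ring with an acetyl group and a methyl group on neighbouring carbons.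

Which bonds to hydrogen change? H1 passes from C1 to C5, and H13 passes from C13 to C4. The bonds H1-C5 and H13-C4 are new, and H1-C1 and C13-H13 are gone.

What happens to the carbon frameworks? C5-C4 drops from a triple bond to a double bond, leaving the chlorine and the former H13 on C4 and two hydrogens, one of them H1, on C5. In the ring, C1-C13, C1-C11, C13-C12 and C6-C10 gain double-bond character, while C6-C11 and C12-C10, drawn double on the left, lie in the benzene ring on the right.

A reaction energy is the difference between the separate, relaxed molecules of the two sides; the geometries come from B3LYP-D3(BJ)/def2-SVP and stay the same at both levels; the energies are electronic, in the gas phase.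

For this step the calculation gives a reaction energy of -61.0 kcal/mol at B3LYP-D3(BJ)/def2-SVP and of -56.4 kcal/mol at ωB97M-V/def2-TZVP, a shift of +4.6 kcal/mol.

Within the class, over 46 counted steps, the same change of level shifts the reaction energy by +4.2 kcal/mol in the median, by +3.3 kcal/mol to +5.3 kcal/mol in eight of ten; this step is not among those counted; it lies inside that span.

For a further step of this class, add 4.2 kcal/mol to its reaction energy at B3LYP-D3(BJ)/def2-SVP to estimate the one at ωB97M-V/def2-TZVP; 1.1 kcal/mol is the margin (how far that span reaches from its median); such a margin covers the move from one level to the other and says nothing of the error left at the second.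

This step by the rule: -61.0 kcal/mol plus 4.2 kcal/mol comes to -56.8 kcal/mol; the value computed at ωB97M-V/def2-TZVP is -56.4 kcal/mol, a gap of 0.4 kcal/mol, inside the margin; without the median shift the two values lie 4.6 kcal/mol apart.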